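How do I read this step from its structures, and how far apart do its two reaction energies stand?

Let us go slowly, and begin with the drawing, `C[C:8](=[CH2:2])[N-:7][N+:1]#[C:6]c1ccccc1>>C[C:8]1=[N:7][N:1]=[C:6](c2ccccc2)[CH2:2]1`, and with the groups at its reacting atoms. A phenyl group sits on C6, a methyl group sits on C8, and C2 is a methylene end with two hydrogens. The step drawn here, read from left to right, is a 1,5-electrocyclisation of an N-vinyl nitrile imine.

The left side is one open-chain molecule, `[CH2:2]=[C:8](C)[N-:7][N+:1]#[C:6]c1ccccc1`, with formal charges on two neighbouring nitrogens: N7 bears the minus and N1 the plus. The right side is also one molecule, `C[C:8]1=[N:7][N:1]=[C:6](c2ccccc2)[CH2:2]1`, a five-membered ring with no formal charge on any atom. The atoms that meet are C2 and C6, and C6-C2 is the new bond on the product side. C6 starts with two neighbours, N1 and the phenyl group, and gains C2 as its third. None of the drawn bonds breaks outright; the other changes in the drawing are changes of bond multiplicity along the chain. C8-C2, a double bond on the left, drops to a single bond. N7-C8, a single bond on the left, rises to a double bond. C6-N1 is drawn triple on the left and double on the right.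

Both reaction energies are taken between the reactant and the product, each at its lowest located minimum, the reactant side's energy being taken off the product side's; everything here is at B3LYP-D3(BJ)/def2-SVP in the gas phase, the geometries and harmonic frequencies too; throughout this class one molecule becomes another. For this step the calculation gives a reaction energy of -40.3 kcal/mol in electronic energy and of -38.8 kcal/mol with zero-point energy: its correction is +1.5 kcal/mol. Zero-point energy is what vibrations hold even at absolute zero; the number of molecules stays the same, so no free motion is traded for vibration: the correction comes from vibrations that have grown stiffer or softer. Across all classes, over 14,077 computed steps in which one molecule becomes another (none larger than 26 non-hydrogen atoms), the median correction is 0.0 kcal/mol, four in five from -0.9 kcal/mol to +1.8 kcal/mol; without a class to go by, the estimate is the electronic reaction energy itself, give or take 1.8 kcal/mol. For the 133 steps counted in this class alone the correction has a median of +1.5 kcal/mol and spans +1.2 kcal/mol to +1.7 kcal/mol in four cases of five; the step told here stands inside that range. On a further step of the class the estimate of the reaction energy with zero-point energy is its electronic reaction energy plus 1.5 kcal/mol, give or take 0.3 kcal/mol, that range's farthest reach from its median; such a margin covers the correction alone and says nothing of how accurate either reaction energy is. This step by the coarser rule: -40.3 kcal/mol unchanged, against -38.8 kcal/mol from the calculation, a gap of 1.5 kcal/mol, inside that rule's margin of 1.8 kcal/mol. The class's rule on this step: -40.3 kcal/mol plus 1.5 kcal/mol gives -38.8 kcal/mol, which is the computed value to the tenth; on this step the class's rule is the closer of the two. B3LYP-D3(BJ)/def2-SVP puts this step's electronic reaction energy too high: on the same geometries ωB97M-V/def2-TZVP gives -51.4 kcal/mol.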